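Notes on this step, for later use. The forecaster had the drawn structures, the bonds that change, the level, the medium and the question in front of it; it had no number from the calculation, neither an energy nor a distance. Start where it started, with the drawing: `CC[B:6](CC)[C@@H:2]1[CH:5]=[CH:8][C:7](C#N)=[CH:4]1>>CC[B:6](CC)[C@H:5]1[CH:2]=[CH:4][C:7](C#N)=[CH:8]1`.

The step drawn here, read from left to right, is a [1,5]-sigmatropic shift of a boryl group around a cyclopentadiene ring. The two sides of this step are mirror images of one molecule, which a drawing without stereo marks does not show: the step is degenerate.

Read the drawing atom by atom. The ring has five members, C2, C5, C8, C7 and C4 in that order around the ring. On the left, C2 carries a hydrogen and the diethylboryl group through B6, and the cyano group sits on C7. Boron has three carbon neighbours: the two ethyl groups and the ring carbon. C5 is a direct ring neighbour of C2. The double bonds are drawn at C5-C8 and C7-C4 on the left, and at C2-C4 and C8-C7 on the right. B6-C2 breaks and B6-C5 forms. C2-C4 and C8-C7 each rise to a double bond, while C5-C8 and C7-C4 each drop to a single bond.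

Three questions: how high is the barrier, how long are the two partial bonds at the saddle point, and where does that saddle point sit between the two ends?

The forecaster reasoned that the empty p orbital on boron would stay engaged with the ring pi system throughout. It argued that boron would therefore bridge the two carbons at the saddle point with continuous bonding. The forecaster thought the two ethyl groups would neither quench that empty orbital nor get in the way. The forecaster judged that C2 and C5 would stand in equivalent positions relative to C7. It concluded that the transition state should lie at the midpoint of the path, with boron at equal distances from C2 and C5. Each partial boron-carbon distance was thought to be stretched beyond a normal single bond. The forecaster expected the cyano group on C7 to pull density out of the pi system that would have to feed the boron p orbital, which should raise the barrier somewhat; it reasoned that the remote position of C7 would keep that effect in bounds.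

Now the calculation, energy before geometry. What follows is electronic energy at ωB97M-V/def2-TZVP on geometries from B3LYP-D3(BJ)/def2-SVP in the gas phase, with each barrier counted from the reactant at its lowest located minimum, wherever nothing else is named. Over the whole step the calculation gives a 0.0 kcal/mol reaction energy between the reactant and the product, each at its lowest located minimum, in electronic energy at ωB97M-V/def2-TZVP//B3LYP-D3(BJ)/def2-SVP in the gas phase. The climb to the saddle point comes out as a barrier of 3.6 kcal/mol above the reactant at its lowest located minimum, in electronic energy at ωB97M-V/def2-TZVP//B3LYP-D3(BJ)/def2-SVP in the gas phase. The blind forecast of 14.0 kcal/mol for the barrier in electronic energy above the reactant at its lowest located minimum at ωB97M-V/def2-TZVP//B3LYP-D3(BJ)/def2-SVP in the gas phase turned out 10.4 kcal/mol too high.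

Geometry next, starting with the breaking bond. The optimised reactant has a B6-C2 distance of 1.63 Å at the reactant end of the path. The saddle-point structure has a B6-C2 distance of 1.81 Å at the transition state. The forecast of 1.85 Å for B6-C2 turned out 0.04 Å too long, which counts as a hit.

On the forming side, the product end comes with a B6-C5 distance of 1.62 Å at the product end of the path, and the saddle-point structure comes with a B6-C5 distance of 1.80 Å at the transition state. For this bond, the forecast of 1.85 Å for B6-C5 turned out 0.05 Å too long, which counts as a hit. B6-C5 at the transition state, 1.80 Å, and B6-C2, 1.81 Å, are about the same.

Next, what the electrons do at the saddle point. By bond order is meant the Wiberg bond order in the IAO basis, by charge the IAO charge, at B3LYP-D3(BJ)/def2-SVP. Around the ring, the saddle point carries a bond order of 1.32 for C2-C4 at the transition state and a bond order of 1.37 for C8-C7. Beside them stand a bond order of 1.31 for C5-C8 and a bond order of 1.36 for C7-C4.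

Charges come next, each atom beside itself. At the boron atom the path shows B6 with a charge of 0.35 e at the reactant end of the path, then B6 with a charge of 0.30 e at the transition state. The carbon that boron leaves shows C2 with a charge of -0.23 e at the reactant end of the path, then C2 with a charge of -0.18 e at the transition state. The carbon that boron heads for shows C5 with a charge of -0.14 e at the reactant end of the path, then C5 with a charge of -0.19 e at the transition state.

Last, the two bonds that carry the shift. The saddle point has a bond order of 0.51 for B6-C5 and a bond order of 0.50 for B6-C2. B6-C5 has made 54% of its change in bond order, and B6-C2 has made 47% of its change in bond order. The two forming and breaking bonds have made 50% of their change in bond order on average. As for where the saddle point sits, the blind forecast that the transition state would be central holds: this is a central transition state.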